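`C/[CH:1]=[CH:5]/[CH2:2][CH2:8]/[CH:6]=[CH:7]/C(=O)C(F)(F)F`

The bonds to make and break, C1-C7 and C2-C8, can be read straight off the drawn reaction: `C/[CH:1]=[CH:5]/[CH2:2][CH2:8]/[CH:6]=[CH:7]/C(=O)C(F)(F)F>>C[C@@H:1]([CH:5]=[CH2:2])[C@@H:7](C(=O)C(F)(F)F)[CH:6]=[CH2:8]`. The step drawn here, read from left to right, is a Cope rearrangement.

The reactant is one open chain with two carbon-carbon double bonds, C1-C5 and C6-C7, each drawn trans. Between them stand two methylene carbons, C2 and C8, joined by the single bond that has to break. C2 is attached to C5, and C8 is attached to C6. At one end of this stretch, C1 carries a methyl group and a hydrogen. At the other end, C7 carries a hydrogen and a trifluoroacetyl group, a carbonyl whose carbon bears the trifluoromethyl group. The carbonyl and the trifluoromethyl group are drawn unchanged on both sides of the arrow.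

Six atoms take part: C1, C5, C2, C8, C6 and C7. C1-C7 forms as a new carbon-carbon single bond and C2-C8 breaks, in the same step. C5-C2 rises to a double bond and C8-C6 rises to a double bond, while C1-C5 drops to a single bond and C6-C7 drops to a single bond. At the saddle point the six reacting atoms form a ring, with the shape of a chair, and the carbonyl of the trifluoroacetyl group is s-trans to the reacting C6-C7 double bond.

The product is again an open chain, and the new C1-C7 bond joins two stereocentres, each drawn with a defined configuration. C1 now bears the methyl group, a hydrogen and a vinyl group made of C5 and C2. C7 bears the trifluoroacetyl group, a hydrogen and a vinyl group made of C6 and C8.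

The geometries come from B3LYP-D3(BJ)/def2-SVP; the barriers, electronic energies in the gas phase, count from the reactant at its lowest located minimum. 31.5 kcal/mol at B3LYP-D3(BJ)/def2-SVP, 31.6 kcal/mol at B3LYP-D3(BJ)/def2-TZVP: this step's barrier moves by +0.1 kcal/mol between the two. In its class, 506 steps computed alike, the same change comes to -0.3 kcal/mol in the median and to between -1.0 kcal/mol and +0.7 kcal/mol in eight of ten: this step lies inside that span. Between B3LYP-D3(BJ)/def2-SVP and B3LYP-D3(BJ)/def2-TZVP the class's median move is small, -0.3 kcal/mol: on a next step of this class computed alike it is the allowance that counts: 1.0 kcal/mol around the barrier at B3LYP-D3(BJ)/def2-SVP with the median added, as in eight of ten or more of these steps. Held against this step: the sum, 31.2 kcal/mol, lies 0.4 kcal/mol from the barrier at B3LYP-D3(BJ)/def2-TZVP, 31.6 kcal/mol: inside the allowance. For steps of this kind the more reliable ωB97M-V/def2-TZVP puts the barrier about 7 kcal/mol higher than B3LYP-D3(BJ)/def2-TZVP does, which would make it about 39 kcal/mol for this step.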